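Bonds to make and break, read off the reaction as drawn, `C[C:7](=[O:6])[C:9](c1ncco1)=[C:2]=[O:1].C[CH:5]=[O:8]>>C[C:7]1=[C:9](c2ncco2)[C:2](=[O:1])[O:8][C@H:5](C)[O:6]1`: two bonds form, O6-C5 and C2-O8, and no bond on the list breaks outright. As drawn, from left to right, this step is a [4+2] cycloaddition of an alpha-oxoketene with a carbonyl compound to a 1,3-dioxin-4-one.

The remaining changes are changes of order. O6-C7 drops to a single bond, C5-O8 drops to a single bond, C9-C2 drops to a single bond, and C7-C9 rises to a double bond. C2-O1 is drawn double on both sides, so the drawing alone gives it no change.

The left-hand partner is `C[C:7](=[O:6])[C:9](=[C:2]=[O:1])c1ncco1`. C2 is its central ketene carbon, double-bonded to C9 on one side and to O1 on the other, and it bears no further group. C9 is the other ketene carbon. It bears two groups: the acetyl group, through C7, and an oxazole ring, joined through the ring carbon between that ring's nitrogen and oxygen. C7 carries a methyl group and the carbonyl oxygen O6.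

The oxazole is drawn as a five-membered ring holding one nitrogen and one oxygen. Its atoms carry no labels in the reaction, and it passes into the product unchanged, still on C9.

The right-hand partner, `C[CH:5]=[O:8]`, is acetaldehyde: C5 bears a methyl group and a hydrogen and is double-bonded to O8.

Counting atoms for the class name, O6, C7, C9 and C2 are the four-atom unit, and C5 and O8 are the two-atom unit. O6-C5 joins the acetyl oxygen to the aldehyde carbon. C2-O8 joins the ketene carbon to the aldehyde oxygen.

The product, `C[C:7]1=[C:9](c2ncco2)[C:2](=[O:1])[O:8][C@H:5](C)[O:6]1`, is a six-membered ring with two ring oxygens. Walking round it from C7, the ring runs through C9, C2, O8, C5 and O6, then back to C7. In that ring, C7 keeps its methyl group and C9 keeps the oxazole. C2 keeps O1 as a carbonyl oxygen outside the ring, so C2 and O8 belong to an ester group. C5 now stands between the two ring oxygens, with its methyl group and its hydrogen, and it is drawn as a stereocentre.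

How far a bond has come means the share that it has made of its change in Wiberg bond order between the path's two ends; energies are electronic, at B3LYP-D3(BJ)/def2-SVP, in the gas phase, counted from the complex of the two partners. 9.0 kcal/mol up to the saddle point, -24.7 kcal/mol from end to end of the path. The saddle point has O6-C5 at 2.26 Å (bond order 0.12) and C2-O8 at 2.06 Å (bond order 0.23). The 141 steps of its class, computed alike, have a median of 24% for how far the two forming bonds have come at the saddle point, and eight of ten lie between 18% and 32%; here it is 17% on the mean: this step lies at the lower edge of that span, within a point of its end. Halved at the median of their reaction energies, -22.9 kcal/mol, these steps show a median of 22% at the saddle points of the more downhill half and of 27% in the other half: in this class the bonds have come less far at the saddle points of the more downhill steps; this step is of the more downhill half. Beside two other classes computed alike, from the most downhill on, each with its median reaction energy and the median of how far the bonds have come at its saddle points: a 1,3-dipolar cycloaddition of an azomethine ylide to an alkene, 259 steps: -43.0 kcal/mol, 27%; this step's class, 141 steps: -22.9 kcal/mol, 24%; a loss of dihydrogen from a cyclohexa-1,4-diene to an arene, 92 steps: -2.5 kcal/mol, 48%. Within 8 points of the median of this step's class: there lie eight of ten or more of its steps, and so much a next step of the class has to allow for; less far the more downhill that next step is.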